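`C[SiH:7](C)[CH2:4]/[CH:5]=[CH:8]/[N+](=O)[O-]>>C[SiH:7](C)[C@H:8]([N+](=O)[O-])[CH:5]=[CH2:4]`

`CC(C)(C)/[CH:8]=[CH:5]/[CH2:4][SiH:7](C)C>>CC(C)(C)[C@H:8]([SiH:7](C)C)[CH:5]=[CH2:4]`

Each of the two reactions drawn here, read from left to right, is a 1,3-silyl shift of an allylsilane.

The one change between the two structures is the group on C8: the nitro member carries a nitro group there, attached through its nitrogen, and the tert-butyl member carries a tert-butyl group, attached through its central quaternary carbon. Everything else in the two molecules is drawn alike. Each starting material is an allylsilane: a dimethylsilyl group, with one hydrogen on silicon, stands on the methylene carbon C4; C4 is joined to C5, and C5 is double-bonded to C8. In both reactions the silicon trades one end of this three-carbon chain for the other. Si7-C8 forms and Si7-C4 breaks. In the same step C5-C8 drops to a single bond and C4-C5 rises to a double bond. The changed group sits directly on a reacting atom: C8 is the carbon that gains the bond to silicon, and it keeps its nitro or tert-butyl group. Each product has a terminal vinyl unit, C5 and C4, on C8. C8 then holds four different substituents: hydrogen, the dimethylsilyl group, the vinyl unit and the nitro or tert-butyl group. It is a stereocentre, drawn as one configuration.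

Every barrier below is computed at B3LYP-D3(BJ)/def2-SVP in the gas phase; at 1.0 kcal/mol or less a gap counts as too close to call; a barrier means, for both members, the height above the reactant at its lowest located minimum; the geometries come from B3LYP-D3(BJ)/def2-SVP for both kinds of energy, the harmonic frequencies from the same level; a free energy here means 298.15 K and an ideal gas at 1 atm for every molecule.

The nitro member comes to a barrier of 42.8 kcal/mol in electronic energy, the tert-butyl member to one of 52.1 kcal/mol, a gap of 9.3 kcal/mol with the nitro member as the lower.

In free energy the barrier is 43.1 kcal/mol for the nitro member and 52.7 kcal/mol for the tert-butyl member: the two lie 9.6 kcal/mol apart, and the nitro member has the lower barrier.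

Between electronic energy and free energy the two barriers move by +0.3 kcal/mol (the nitro member) and +0.6 kcal/mol (the tert-butyl member): the gap (the tert-butyl member's barrier less the nitro member's) goes from +9.3 kcal/mol to +9.6 kcal/mol and so moves by 0.3 kcal/mol.

Taking the counted pairs of the class together, 245 pairs of 186 reactions, a gap moves by 0.3 kcal/mol in the median where a barrier moves by 0.4 kcal/mol (sizes alone), and by 0.6 kcal/mol or less in eight pairs of ten; of the 158 pairs whose gap is called in electronic energy, the order is kept in free energy by 145, turned round by none and too close to call for 13; the count holds this pair too.

When a further pair of the class is taken up, the gap in free energy is estimated as the gap in electronic energy, plus or minus 0.6 kcal/mol in eight cases of ten; against a gap's 0.3 kcal/mol, a barrier's own median move is 0.4 kcal/mol: more, but not twice as much; these numbers leave aside how near the harmonic treatment comes to the truth.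

For this pair the gap's move is 0.3 kcal/mol: within the 0.6 kcal/mol of eight in ten; the pair's order holds: the nitro member has the lower barrier in electronic energy and in free energy.

How often such an estimate holds was counted on some computed cases of the class; for further cases it may hold less often.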